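Faced with `[CH:2]#[N+:6][CH2-:4].C/[CH:9]=[CH:3]/C1OCCO1>>C[C@@H:9]1[CH:2]=[N:6][CH2:4][C@H:3]1C1OCCO1`, the forecaster reasoned that C2, N6 and C4 would add as one three-atom unit across the alkene double bond. The step drawn here, read from left to right, is a 1,3-dipolar cycloaddition of a nitrile ylide to an alkene. Partner A is `[CH:2]#[N+:6][CH2-:4]`, which bears C2, C4 and N6, and partner B is `C/[CH:9]=[CH:3]/C1OCCO1`, which bears C3 and C9.

The drawing can be read before any energy enters. In partner A, C2 carries one hydrogen and is triply bonded to N6, which bears a positive formal charge. C4 is a methylene end with a negative formal charge. In partner B, C9 carries a methyl group and C3 carries an acetal ring, and each of these two carbons keeps one hydrogen. Two bonds form, C2-C9 and C4-C3, and C9-C3 drops to a single bond. The product ring contains C2, N6, C4, C3 and C9, with a double bond between C2 and N6.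

The forecaster judged partner A to be electron-rich and highly reactive. The forecaster reasoned that its occupied frontier orbital would lie high and, probably mistakenly, that it would sit mainly on C4; in a simple nitrile ylide it is usually largest on the nitrile carbon, here C2. C2 was thought to be the electrophilic end of that unit, probably also mistakenly, as that carbon is usually the nucleophilic end. The alkene was thought to be roughly neutral. The forecaster reasoned that the acetal carbon would draw a little electron density away from C3 and that the methyl group would push a little onto C9. That polarization was taken to make C3 the more electrophilic alkene carbon, probably wrongly, as these two groups would tend to give that role to C9. With a small gap to the empty orbital of the alkene, the barrier should be low. The two substituents and the need to bend the linear unit should raise it a little. From the assumed polarities, the forecaster reasoned that the strongest orbital overlap would lie in C4-C3. That distance should be the shorter of the two at the transition state, with C2-C9 the longer. The forecaster concluded that a low barrier and a strongly exothermic ring closure would put the transition state early. Both forming bonds should still be long there, and the partners should be only slightly distorted.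

The calculation locates a saddle point with a single imaginary frequency of 386i cm-1. C2-C9 makes up 53% of the stretching of the two forming bonds in the imaginary mode, and C4-C3 makes up 47% of the stretching of the two forming bonds in the imaginary mode.

How long are the two forming bonds at that point? The optimised structure has C2-C9 measuring 2.40 Å at the transition state. The forecast of 2.45 Å for C2-C9 proved 0.05 Å too long, which counts as a hit. At the other terminus of partner A, the same structure has C4-C3 measuring 2.47 Å. The forecast of 2.20 Å for C4-C3 proved 0.27 Å too short. For scale, the ring formed at the end of the path has C2-C9 measuring 1.52 Å at the product end of the path and C4-C3 measuring 1.55 Å.

What does it cost to reach this geometry? Energies are given in electronic energy at M06-2X/def2-TZVP//B3LYP-D3(BJ)/def2-SVP in the gas phase and a barrier is counted from the complex of the two partners, unless something else is named. The climb from the separated molecules comes out as a 4.1 kcal/mol barrier above the separated molecules, in electronic energy at B3LYP-D3(BJ)/def2-SVP in the gas phase. Split by partner, the electronic distortion energy of partner B at B3LYP-D3(BJ)/def2-SVP in the gas phase, 6.4 kcal/mol, is smaller than that of partner A, 10.9 kcal/mol. Against these costs stands an electronic interaction energy of -13.2 kcal/mol between the two distorted partners at the transition state at B3LYP-D3(BJ)/def2-SVP in the gas phase. The 10.9 kcal/mol of electronic energy to distort partner A, the 6.4 kcal/mol of electronic energy to distort partner B and the electronic interaction energy of -13.2 kcal/mol between them add up to the barrier of 4.1 kcal/mol in electronic energy above the separated molecules at B3LYP-D3(BJ)/def2-SVP in the gas phase.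

The main figure of this case is a 12.2 kcal/mol barrier above the complex of the two partners, in electronic energy at M06-2X/def2-TZVP//B3LYP-D3(BJ)/def2-SVP in the gas phase. The blind forecast of 11.0 kcal/mol for the barrier in electronic energy above the complex of the two partners at M06-2X/def2-TZVP//B3LYP-D3(BJ)/def2-SVP in the gas phase proved 1.2 kcal/mol too low, which counts as a hit. Beyond the saddle point comes a reaction energy that comes to -69.3 kcal/mol between the minima at the two ends of the path, in electronic energy at M06-2X/def2-TZVP//B3LYP-D3(BJ)/def2-SVP in the gas phase.

How much of the change in bonding has taken place at the saddle point? By bond order is meant the Wiberg bond order in the IAO basis, by charge the IAO charge, at B3LYP-D3(BJ)/def2-SVP. The two new contacts appear with C2-C9 with a bond order of 0.26 at the transition state and C4-C3 with a bond order of 0.23. Within the partners, the same structure has C9-C3 with a bond order of 1.63 and N6-C4 with a bond order of 1.48. C2-C9 has covered 25% of the way to its product bond order, and C4-C3 has covered 23% of the way to its product bond order. On average the two forming bonds stand at 24% of their change in bond order. At the transition state, C2-C9 and C4-C3 are about equally far along. Along the path the bonds change in one stage. As to the position of the saddle point on the path, the blind forecast that the transition state would be early holds: the transition state is early.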